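Which bonds form in the step `CC(=O)[C:6]#[N+:7][N-:5]C.FC(F)(F)[C:2]#[CH:4]>>CC(=O)[c:6]1[n:7][n:5](C)[cH:4][c:2]1C(F)(F)F`, and what stands at its reacting atoms?

An acetyl group sits on C6 of `C[N-:5][N+:7]#[C:6]C(C)=O`, and a methyl group sits on N5; in `[CH:4]#[C:2]C(F)(F)F`, a trifluoromethyl group sits on C2 and a single hydrogen on C4. As drawn, from left to right, this step is a 1,3-dipolar cycloaddition of a nitrile imine to an alkyne.

The nitrile imine holds the open chain C6, N7, N5, with C6-N7 drawn as a triple bond, a formal positive charge on N7 and a formal negative charge on N5. The alkyne is a terminal one, with C2-C4 drawn as its triple bond. The product side has one molecule, `CC(=O)[c:6]1[n:7][n:5](C)[cH:4][c:2]1C(F)(F)F`, a neutral five-membered ring that runs through C6, N7, N5, C4 and C2. Two bonds form: C6-C2 and N5-C4. No bond breaks. In the ring, C6-N7 and C2-C4 are ring bonds, and neither is drawn triple. The formal charges are gone from the drawing. The new bond C6-C2 joins the carbon with the acetyl group to the carbon with the trifluoromethyl group, so these two groups stand on neighbouring ring atoms. The new bond N5-C4 joins the nitrogen with the methyl group to the carbon with the hydrogen.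

The energies are electronic, in the gas phase; both levels are run on one set of geometries, from B3LYP-D3(BJ)/def2-SVP; by reaction energy is meant the difference between the separate, relaxed molecules of the two sides. For this step the calculation gives a reaction energy of -112.0 kcal/mol at B3LYP/def2-SVP and of -118.9 kcal/mol at B3LYP-D3(BJ)/def2-SVP: a shift of -6.9 kcal/mol. For this class (384 counted steps), the shift has a median of -7.7 kcal/mol, eight of ten from -9.7 kcal/mol to -5.3 kcal/mol; this step is among those counted and lies inside that span. For a further step in this class, take 7.7 kcal/mol off its reaction energy at B3LYP/def2-SVP to estimate the one at B3LYP-D3(BJ)/def2-SVP, with a margin of 2.4 kcal/mol, that span's farthest reach from its median; the margin is on the shift between the two levels alone, not on how accurate either level is. On this step: -112.0 kcal/mol less 7.7 kcal/mol gives -119.7 kcal/mol; the value computed at B3LYP-D3(BJ)/def2-SVP is -118.9 kcal/mol, a gap of 0.8 kcal/mol, inside the margin.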